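`COC(=O)[C:5]1=[C:8](C(F)(F)F)[C@H:7]2[CH:1]=[CH:3][C@@H:2]1[CH2:4][CH2:10]2`

In this case the substituents sit on the alkene carbons: an ester group on C5 and a trifluoromethyl group on C8, with the double bond C8-C5 between them. Each of these carbons has a bridgehead for a neighbour, C2 next to C5 and C7 next to C8. The two bridgeheads are joined by three links: C5 and C8, then C3 and C1, which carry the second double bond, and the two methylene carbons C4 and C10. The reaction is drawn as `COC(=O)[C:5]1=[C:8](C(F)(F)F)[C@H:7]2[CH:1]=[CH:3][C@@H:2]1[CH2:4][CH2:10]2>>COC(=O)[c:5]1[c:8](C(F)(F)F)[cH:7][cH:1][cH:3][cH:2]1.[CH2:4]=[CH2:10]`.

As drawn, from left to right, this step is a retro-Diels-Alder loss of an alkene from a bicyclooctadiene to an arene.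

Two bonds break in the drawing, C7-C10 and C2-C4, and C4-C10 rises to a double bond in `[CH2:4]=[CH2:10]`. The ring that stays, `COC(=O)[c:5]1[cH:2][cH:3][cH:1][cH:7][c:8]1C(F)(F)F`, keeps the ester group and the trifluoromethyl group on neighbouring carbons. The two breaking bonds differ in their surroundings: C7-C10 hangs on the bridgehead beside the trifluoromethyl carbon, C2-C4 on the bridgehead beside the ester carbon. What the drawing leaves open concerns the path: how these two bonds relate to each other, where the transition state stands, and how high it lies.

The level is B3LYP-D3(BJ)/def2-SVP in the gas phase and the energies are given in electronic energy, unless something else is named; a barrier is counted from the minimum at the reactant end of the path. By bond order is meant the Wiberg bond order in the IAO basis. Along the path the bonds change in one stage.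

Do C7-C10 and C2-C4 change together or one after the other? Along the path C7-C10 and C2-C4 change together. Where on the path does the transition state lie? The transition state comes at 44% of the stretch of the path in which the bonds change. The atoms to look at there are C7 and C2, each with its departing methylene carbon: 44% into the stretch of the path in which the bonds change, the electronic energy at B3LYP-D3(BJ)/def2-SVP in the gas phase stands at 28.5 kcal/mol above the minimum at the reactant end of the path; C7-C10 is 2.12 Å long (bond order 0.46), C2-C4 is 2.07 Å long (0.48). Is either bond further along at that point? C7-C10 and C2-C4 are about equally far along at the transition state. How far have the bond changes come overall at the transition state? Judged by how far the bond changes have come at the transition state, 51% on average (under 40% early, over 60% late), the transition state is central; the per cent of the stretch says where it lies on the way, which is another measure.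

How high is the climb to it? The calculation gives a barrier in electronic energy above the minimum at the reactant end of the path at B3LYP-D3(BJ)/def2-SVP in the gas phase that comes to 28.5 kcal/mol. Beside it stands a barrier in electronic energy above the minimum at the reactant end of the path at ωB97M-V/def2-TZVP//B3LYP-D3(BJ)/def2-SVP in the gas phase that comes to 34.8 kcal/mol.

Next come C10 and C4, the carbons that leave, with their partners C7 and C2: 77% into the stretch of the path in which the bonds change, the electronic energy at B3LYP-D3(BJ)/def2-SVP in the gas phase stands at 17.9 kcal/mol above the minimum at the reactant end of the path; C7-C10 is 2.44 Å long (bond order 0.13), C2-C4 is 2.39 Å long (0.13). The point at 77% of that stretch is not the path's end: its energy stands 22.2 kcal/mol above the minimum at the product end of the path. The step has a -4.3 kcal/mol reaction energy in electronic energy between the minima at the two ends of the path at B3LYP-D3(BJ)/def2-SVP in the gas phase.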